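The bonds you have to make and unmake are all in this drawing: `FC(F)(F)/[CH:3]=[CH:9]/[CH:6]=[CH2:8].CCC(=O)/[CH:2]=[CH:1]/C>>CCC(=O)[C@H:2]1[C@@H:3](C(F)(F)F)[CH:9]=[CH:6][CH2:8][C@@H:1]1C`. Two new bonds form, C8-C1 and C3-C2. Now look at what happens to the double bonds. C9-C3, C8-C6 and C1-C2 each drop to a single bond, and C6-C9 rises to a double bond. Who is who here? C3, C9, C6 and C8 belong to the diene `[CH2:8]=[CH:6]/[CH:9]=[CH:3]/C(F)(F)F`, and C2 and C1 belong to the dienophile `C/[CH:1]=[CH:2]/C(=O)CC`. C3 bears the trifluoromethyl group, C2 the propanoyl group and C1 a methyl group. Follow the new bonds round and you get a ring of six carbons, C1, C2, C3, C9, C6 and C8, in the product `CCC(=O)[C@@H]1[C@@H](C)CC=C[C@@H]1C(F)(F)F`.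

The step drawn here, read from left to right, is a Diels-Alder reaction.

The transition state in the calculation is endo, with the propanoyl carbonyl group s-cis to the C1-C2 double bond, and its reacting atoms form a ring of six atoms.

Now for your questions. How high is the barrier? Counted from where? What happens to the number when the level of theory changes? And where does the step end? Keep one thing in mind as we go: every barrier below belongs to one and the same saddle point.

One convention comes before any number. The setting, unless another is named: electronic energy, ωB97M-V/def2-TZVP//B3LYP-D3(BJ)/def2-SVP, the gas phase, with a barrier measured from the separated molecules. The calculation gives a 17.3 kcal/mol barrier above the separated molecules, in electronic energy at ωB97M-V/def2-TZVP//B3LYP-D3(BJ)/def2-SVP in the gas phase.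

Where else can you start the count? The two partners also form a complex, a minimum at the reactant end of the path. The saddle point carries a 21.2 kcal/mol barrier above the complex of the two partners, in electronic energy at ωB97M-V/def2-TZVP//B3LYP-D3(BJ)/def2-SVP in the gas phase.

How far apart do the two starting points lie? Counted from the complex of the two partners the barrier in electronic energy at B3LYP-D3(BJ)/def2-SVP in the gas phase is 5.9 kcal/mol higher than counted from the separated molecules. Keep basis-set superposition in mind: with a double-zeta basis, partners that sit close use each other's basis functions, so the complex and the saddle point both come out a few kcal/mol too low relative to the separated molecules.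

Now turn to the level of theory. What does each of the four give? Keeping the structures of the saddle point and of the minima on both sides as B3LYP-D3(BJ)/def2-SVP gave them, the barrier in electronic energy above the separated molecules in the gas phase is 9.4 kcal/mol at B3LYP-D3(BJ)/def2-SVP, 9.1 kcal/mol at B3LYP-D3(BJ)/6-31G(d), 11.8 kcal/mol at M06-2X/6-31G(d) and 17.3 kcal/mol at ωB97M-V/def2-TZVP.

Take two of the shifts in turn. In electronic energy in the gas phase, the change from B3LYP-D3(BJ)/def2-SVP to B3LYP-D3(BJ)/6-31G(d)//B3LYP-D3(BJ)/def2-SVP moves the barrier, counted from the separated molecules, by 0.3 kcal/mol: the two values count as about the same. In electronic energy in the gas phase, the change from B3LYP-D3(BJ)/def2-SVP to M06-2X/6-31G(d)//B3LYP-D3(BJ)/def2-SVP raises the barrier, counted from the separated molecules, by 2.4 kcal/mol.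

That leaves the far end of the path. The step has a reaction energy that comes to -34.5 kcal/mol between the minima at the two ends of the path, in electronic energy at ωB97M-V/def2-TZVP//B3LYP-D3(BJ)/def2-SVP in the gas phase. It also has a reaction energy that comes to -31.4 kcal/mol between the minima at the two ends of the path, in electronic energy at B3LYP-D3(BJ)/def2-SVP in the gas phase.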